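In `N#Cc1ccc([N:1]=[N+:6]=[N-:9])cc1.C/[CH:8]=[CH:3]/C=O>>C[C@H:8]1[N:9]=[N:6][N:1](c2ccc(C#N)cc2)[C@@H:3]1C=O`, a para-cyanophenyl group sits on the azide nitrogen N1, while a formyl group sits on the alkene carbon C3 and a methyl group on the alkene carbon C8. The step drawn here, read from left to right, is a 1,3-dipolar cycloaddition of an azide to an alkene. One reactant, `N#Cc1ccc([N:1]=[N+:6]=[N-:9])cc1`, is an aryl azide: a chain of three nitrogens, N1, N6 and N9, joined through N1 to a benzene ring that carries the cyano group at the para position. As drawn, N1 is double-bonded to N6 and N6 to N9; N6 carries the formal positive charge, and N9, the terminal nitrogen, carries the formal negative charge and has no substituent. The other reactant, `C/[CH:8]=[CH:3]/C=O`, is an alpha,beta-unsaturated aldehyde. Each of its alkene carbons bears one hydrogen, and the methyl and formyl groups are drawn trans across the double bond between C3 and C8. Two bonds form: N1-C3 joins the aryl-bearing nitrogen to the formyl-bearing carbon, and N9-C8 joins the terminal nitrogen to the methyl-bearing carbon. N1-N6 drops to a single bond, and C3-C8 drops to a single bond. N6-N9 is drawn as a double bond on both sides of the arrow, and the formal charges on N6 and N9 are gone from the drawing of the product. The product, `C[C@H:8]1[N:9]=[N:6][N:1](c2ccc(C#N)cc2)[C@@H:3]1C=O`, is a triazoline, with a new five-membered ring of N1, N6, N9, C8 and C3. In it, N1 bears the aryl group, C3 the formyl group and one hydrogen, and C8 the methyl group and one hydrogen; C3 and C8 are both stereocentres. Barriers from the separated molecules, in electronic energy, in the gas phase, on geometries optimised at B3LYP-D3(BJ)/def2-SVP. This step's barrier is 22.1 kcal/mol at M06-2X/def2-TZVP and 19.5 kcal/mol at ωB97M-V/def2-TZVP: it moves by -2.6 kcal/mol. That move has a median of -2.4 kcal/mol in its class (443 steps computed alike) and runs from -2.7 kcal/mol to -1.9 kcal/mol in eight of ten: this step lies inside that span. The barrier at M06-2X/def2-TZVP with the class's median added came within 0.5 kcal/mol of the barrier at ωB97M-V/def2-TZVP in eight of ten or more of these steps: allow for as much on a next step of the class. For this step the sum is 19.7 kcal/mol and the barrier at ωB97M-V/def2-TZVP 19.5 kcal/mol: 0.2 kcal/mol apart, within the allowance.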